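I read the drawn structures first. The hydrogen member pairs the dipole `C[N+:7](=[CH2:5])[CH2-:1]` with the alkene `C/[CH:4]=[CH:6]/CO`. N7 stands in the middle of the dipole and carries a methyl group. C1 and C5 are its two end carbons, and both bear hydrogens here. On the alkene, C4 holds a methyl group and C6 a hydroxymethyl group. The acetyl member keeps this alkene and changes one thing: its dipole `C/[N+:7]([CH2-:1])=[CH:5]/[C:8](C)=O` has an acetyl group on C5 where the hydrogen member has a hydrogen. C5 gains a bond in this reaction. The change sits right on a reacting atom.

I write the step out: `C[N+:7](=[CH2:5])[CH2-:1].C/[CH:4]=[CH:6]/CO>>C[N:7]1[CH2:5][C@H:4](C)[C@@H:6](CO)[CH2:1]1`. Two bonds form, C5-C4 and C1-C6. The product `C[C@H]1CN(C)C[C@@H]1CO` holds a five-membered ring. In the acetyl member the same two bonds form and give `CC(=O)[C@@H]1[C@H](C)[C@@H](CO)CN1C`.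

From the structures alone, what would one say? The forecaster reasoned that the parent ylide would have a high-lying filled orbital and no stabilization for its negative charge. The forecaster argued that the acetyl group would spread that charge onto the carbonyl oxygen through C5. Such a ylide should have a lower filled orbital and should be a poorer partner for an alkene with no accepting group. The forecaster reasoned that the conjugation with the acetyl group would be disrupted at the transition state. Substitution at C5 should add a further cost as well. From all this the forecaster expected the hydrogen member to have the clearly lower barrier. The forecaster also guessed how wide the gap between the two barriers would be.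

The setting, unless another is named: electronic energy, ωB97M-V/def2-TZVP//B3LYP-D3(BJ)/def2-SVP, the gas phase, with a barrier measured from the separated molecules. On the ordering of the two members, the blind forecast that the hydrogen member would have the lower barrier holds: the barrier in electronic energy above the separated molecules at ωB97M-V/def2-TZVP//B3LYP-D3(BJ)/def2-SVP in the gas phase for the hydrogen member, -0.2 kcal/mol, is lower than that for the acetyl member, 6.5 kcal/mol. The blind forecast of 5.0 kcal/mol for the gap by which the hydrogen member would lie below the other, both barriers taken in electronic energy above the separated molecules at ωB97M-V/def2-TZVP//B3LYP-D3(BJ)/def2-SVP in the gas phase, came out 1.7 kcal/mol too small, which counts as a hit. In the calculation, with the acetyl group on C5 in place of the hydrogen, the barrier in electronic energy above the separated molecules at ωB97M-V/def2-TZVP//B3LYP-D3(BJ)/def2-SVP in the gas phase of the acetyl member lies 6.7 kcal/mol above that of the hydrogen member.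

Next I open up each transition state. By bond order is meant the Wiberg bond order in the IAO basis, at B3LYP-D3(BJ)/def2-SVP. My next question goes to C5-C4, the new bond at the carbon that carries the change. C5-C4 at the transition state of the acetyl member, 2.72 Å, is longer than that bond at the transition state of the hydrogen member, 2.29 Å. Counted by bond order, the share of its change in bond order that C5-C4 has made at the transition state of the hydrogen member, 32%, is larger than that at the transition state of the acetyl member, 21%.

Then I turn to C1-C6, at the other end of the dipole. C1-C6 at the transition state of the acetyl member, 2.07 Å, is shorter than that bond at the transition state of the hydrogen member, 2.53 Å. The share of its change in bond order that C1-C6 has made at the transition state of the hydrogen member, 27%, is smaller than that at the transition state of the acetyl member, 45%.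

Now I set each member's two bonds side by side. For the hydrogen member, C1-C6 at the transition state of the hydrogen member, 2.53 Å, is longer than C5-C4, 2.29 Å. For the acetyl member, C5-C4 at the transition state of the acetyl member, 2.72 Å, is longer than C1-C6, 2.07 Å. C1-C6 is further along than C5-C4 at the transition state of the acetyl member. Along the path, the transition state is early in both members.

Where does the step end? The reaction energy in electronic energy between the separate, relaxed molecules of the two sides at ωB97M-V/def2-TZVP//B3LYP-D3(BJ)/def2-SVP in the gas phase for the hydrogen member, -76.8 kcal/mol, is lower than that for the acetyl member, -55.5 kcal/mol.

One more pair of barriers remains, at the level of the geometries. The barrier in electronic energy above the separated molecules at B3LYP-D3(BJ)/def2-SVP in the gas phase for the acetyl member, 0.4 kcal/mol, is higher than that for the hydrogen member, -5.2 kcal/mol.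

Does the barrier go with the C5-C4 distance at the transition state here?

In this pair the lower barrier in electronic energy above the separated molecules at ωB97M-V/def2-TZVP//B3LYP-D3(BJ)/def2-SVP in the gas phase goes with the shorter C5-C4 distance at the transition state.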